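Let us start with what stands on the board. The diazo partner is `C[C:1](C)=[N+:8]=[N-:4]`, shared by both reactions, with two methyl groups on C1. The ethyl member takes the alkene `CC[CH:2]=[C:5](C)C`, and the cyanomethyl member takes `C[C:5](C)=[CH:2]CC#N`. In both alkenes C5 carries two methyl groups, and C2 carries one hydrogen and the group we vary. The varied group sits directly on a reacting atom. A methylene stands on C2 in both alkenes. That methylene bears a methyl group in the ethyl member and a cyano group in the cyanomethyl member. On the board, C1-C5 and N4-C2 are the new bonds, and C5-C2 and C1-N8 each drop to a single bond. The products are `CC[C@H]1N=NC(C)(C)C1(C)C` and `CC1(C)N=N[C@@H](CC#N)C1(C)C`, each a five-membered ring with a nitrogen-nitrogen double bond.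

What might one expect from these drawings alone? The forecaster reasoned that the rate would depend mainly on how the filled orbital of the diazo partner meets the empty orbital of the alkene. The forecaster judged that the two members would differ in electronics alone. It reasoned that the ethyl group would be a weak donor. The forecaster argued that the cyano group would drain electron density from the double bond through the methylene. That pull should lower the empty orbital of the alkene and narrow the orbital gap to the diazo carbon. The intervening methylene should soften the effect. The forecaster expected the cyanomethyl member to have the lower barrier by a definite gap.

Now to the energies: unless something else is named, an energy here is an electronic energy at ωB97M-V/def2-TZVP on geometries from B3LYP-D3(BJ)/def2-SVP in the gas phase and a barrier is counted from the separated molecules. The blind forecast that the cyanomethyl member would have the lower barrier holds: the barrier in electronic energy above the separated molecules at ωB97M-V/def2-TZVP//B3LYP-D3(BJ)/def2-SVP in the gas phase for the cyanomethyl member, 14.6 kcal/mol, is lower than that for the ethyl member, 17.5 kcal/mol. As to the size of the gap, the blind forecast of 1.5 kcal/mol for the gap by which the cyanomethyl member would lie below the other, both barriers taken in electronic energy above the separated molecules at ωB97M-V/def2-TZVP//B3LYP-D3(BJ)/def2-SVP in the gas phase, came out 1.4 kcal/mol too small, which counts as a hit. Read from one member to the other, the barrier in electronic energy above the separated molecules at ωB97M-V/def2-TZVP//B3LYP-D3(BJ)/def2-SVP in the gas phase of the ethyl member lies 2.9 kcal/mol above that of the cyanomethyl member.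

We turn now to the two transition states. The varied group stands on C2. The bond to ask about is N4-C2, and then C1-C5 at the other alkene carbon. In each member the reacting atoms form a ring of five atoms. By bond order is meant the Wiberg bond order in the IAO basis, at B3LYP-D3(BJ)/def2-SVP. The two members are about the same in the C1-C5 distance, the N4-C2 distance, the share of its change in bond order that C1-C5 has made and the share of its change in bond order that N4-C2 has made, all at the transition state. Taking each member alone, at the transition state of the ethyl member, C1-C5 and N4-C2 are about equally far along, and C1-C5 and N4-C2 are about equally far along at the transition state of the cyanomethyl member. As for the place on the path, the transition state is early in both members.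

For the product side, the reaction energy in electronic energy between the separate, relaxed molecules of the two sides at ωB97M-V/def2-TZVP//B3LYP-D3(BJ)/def2-SVP in the gas phase for the cyanomethyl member, -41.6 kcal/mol, and that for the ethyl member, -41.3 kcal/mol, are about the same. Back at the barriers, the barrier in electronic energy above the separated molecules at B3LYP-D3(BJ)/def2-SVP in the gas phase for the cyanomethyl member, 10.6 kcal/mol, is lower than that for the ethyl member, 14.1 kcal/mol.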